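`CC(=O)O[C@@H:8]1[CH:7]=[C:9](C(F)(F)F)[O:1]1`

Two groups sit on the reacting atoms as drawn, an acetoxy group on C8 and a trifluoromethyl group on C9: `CC(=O)O[C@@H:8]1[CH:7]=[C:9](C(F)(F)F)[O:1]1>>CC(=O)O/[CH:8]=[CH:7]/[C:9](C(F)(F)F)=[O:1]`. The step drawn here, read from left to right, is a four-electron ring opening of a 2H-oxete. The reactant is a four-membered ring of O1, C8, C7 and C9, with a double bond between C9 and C7. C8 is the saturated ring carbon and a stereocentre: it bears one hydrogen and two oxygens, O1 and the oxygen of the acetoxy group. C7 bears one hydrogen, and C9 bears none. The bond that breaks is O1-C8. O1-C9 rises to a double bond. C7-C8 rises to a double bond. C9-C7 drops to a single bond. The product is an open chain with no stereocentre: a trifluoromethyl ketone with C9 as its carbonyl carbon and O1 as its carbonyl oxygen. The acetoxy group and C9 stand trans across the alkene between C7 and C8, and each of these two alkene carbons bears one hydrogen. A solvent model enters by single points alone, on the geometries optimised in the gas phase; barriers are heights above the reactant at its lowest located minimum; every barrier here is an electronic energy at B3LYP-D3(BJ)/def2-SVP. For this step a barrier of 14.4 kcal/mol in the gas phase stands beside one of 13.4 kcal/mol in a conductor-like polarizable continuum model of toluene: the change of medium shifts the barrier by -1.0 kcal/mol. Among the steps counted for the class, 318 in all, the shift of the barrier has -0.9 kcal/mol as its median and -1.3 kcal/mol to -0.4 kcal/mol as the span of eight in ten; this step belongs to those counted and lies within that span. For a further step that belongs to this class, to get the barrier in the conductor-like model of toluene, take 0.9 kcal/mol off the one in the gas phase, the margin being 0.5 kcal/mol (so far does the span reach from its median); that margin is on the change of medium alone; at 0.5 kcal/mol the margin is over half of the median's 0.9 kcal/mol: the rule says which way the barrier shifts rather than how far. Taking this step as the case, 14.4 kcal/mol less 0.9 kcal/mol is 13.5 kcal/mol; in the conductor-like model of toluene the calculation finds 13.4 kcal/mol; the two lie 0.1 kcal/mol apart, inside the margin; the barrier in the gas phase, left as it is, lies 1.0 kcal/mol from the value computed in the conductor-like model of toluene.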